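`CC(=O)/[CH:9]=[N+:4](/C)[O-:7].CN(C)C(=O)[CH:2]=[CH2:8]`

The ring in which the bonds change has five atoms, C9, N4, O7, C8 and C2, in `CC(=O)/[CH:9]=[N+:4](/C)[O-:7].CN(C)C(=O)[CH:2]=[CH2:8]>>CC(=O)[C@@H:9]1[N:4](C)[O:7][CH2:8][C@@H:2]1C(=O)N(C)C`. C9 carries the acetyl group, N4 carries a methyl group, and C2 carries the dimethylcarbamoyl group. C9-C2 forms and O7-C8 forms, which closes the ring. C9-N4 drops to a single bond, and C2-C8 drops to a single bond. The formal charges on N4 and O7 are gone in the product.

The step drawn here, read from left to right, is a 1,3-dipolar cycloaddition of a nitrone to an alkene. The transition state in this calculation is the exo one, named by the dimethylcarbamoyl group.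

When I plan a reaction I want one number for its barrier, yet one saddle point can be quoted in several ways. Which kind of energy stands behind the number? From which starting point is it counted? Where does the step end up?

To begin with, the setting, unless another is named: electronic energy, ωB97M-V/def2-TZVP//B3LYP-D3(BJ)/def2-SVP, the gas phase, with a barrier measured from the separated molecules. For this saddle point the calculation gives a 14.4 kcal/mol barrier at ωB97M-V/def2-TZVP//B3LYP-D3(BJ)/def2-SVP in the gas phase, in electronic energy, above the separated molecules. Next along the line comes a 16.4 kcal/mol barrier at ωB97M-V/def2-TZVP//B3LYP-D3(BJ)/def2-SVP in the gas phase, in electronic energy with zero-point energy, above the separated molecules.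

The enthalpy of activation is the heat that has to go in at constant pressure to take the starting molecules to the transition state. Here that count comes to a 15.4 kcal/mol barrier at ωB97M-V/def2-TZVP//B3LYP-D3(BJ)/def2-SVP in the gas phase, in enthalpy, above the separated molecules.

Turning to free energy, the count stands at a 31.3 kcal/mol barrier at ωB97M-V/def2-TZVP//B3LYP-D3(BJ)/def2-SVP in the gas phase, in free energy (harmonic, 1 atm), above the separated molecules. Treating the low modes after Grimme gives a 31.3 kcal/mol barrier at ωB97M-V/def2-TZVP//B3LYP-D3(BJ)/def2-SVP in the gas phase, in free energy (low modes after Grimme, 1 atm), above the separated molecules. A change of standard state brings a 29.4 kcal/mol barrier at ωB97M-V/def2-TZVP//B3LYP-D3(BJ)/def2-SVP in the gas phase, in free energy (harmonic, 1 M), above the separated molecules, and with the Grimme treatment a 29.4 kcal/mol barrier at ωB97M-V/def2-TZVP//B3LYP-D3(BJ)/def2-SVP in the gas phase, in free energy (low modes after Grimme, 1 M), above the separated molecules.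

So far every count began at the separated molecules. The two molecules can also meet in a complex, and the count can begin there. From that minimum the computed climb is a 19.2 kcal/mol barrier at ωB97M-V/def2-TZVP//B3LYP-D3(BJ)/def2-SVP in the gas phase, in electronic energy, above the complex of the two partners. The free-energy version is a 21.5 kcal/mol barrier at ωB97M-V/def2-TZVP//B3LYP-D3(BJ)/def2-SVP in the gas phase, in free energy (low modes after Grimme, 1 M), above the complex of the two partners.

How far apart do the two starting points lie? Counted from the complex of the two partners the barrier in electronic energy at B3LYP-D3(BJ)/def2-SVP in the gas phase is 7.4 kcal/mol higher than counted from the separated molecules. One caution: in a basis of this size each partner borrows the other's basis functions once the two are close, which lowers the complex and the transition state by a few kcal/mol against the separated molecules (basis-set superposition).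

Where does the step lead? The ring closure has a -15.3 kcal/mol reaction energy at B3LYP-D3(BJ)/def2-SVP in the gas phase, in electronic energy, between the minima at the two ends of the path. It also has a -22.9 kcal/mol reaction energy at ωB97M-V/def2-TZVP//B3LYP-D3(BJ)/def2-SVP in the gas phase, in electronic energy, between the minima at the two ends of the path.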